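How high is the barrier of this step, and how long are its two new bonds at the saddle point? `c1(cc(OC)cc(OC)c1/[CH:3]=[CH:4]/C(=O)C[C@H]1[C@H](O)[C@H]([C@H]([C@H](O1)CO)O)O)OC.o1[cH:6][cH:8][cH:9][cH:5]1>>COc1cc(OC)cc(OC)c1[C@H:3]1[C@H:5]2O[C@@H:6]([C@@H:4]1C(=O)C[C@H]1[C@H](O)[C@H]([C@@H](O)[C@H](O1)CO)O)[CH:8]=[CH:9]2`

The forecaster thought the furan a poor four-carbon partner, since reaction should cost it the stabilisation of its ring. The forecaster was shown the drawings, the changing bonds, the method and the questions, but no number.

Let us read the drawing. C3 and C4 are the two alkene carbons of the substrate. C3 carries the ring with three methoxy groups, and C4 carries the ketone carbonyl. C5 and C6 are the two furan carbons bonded to its oxygen. In the product, C3-C5 and C4-C6 are new bonds, and the furan oxygen bridges C5 and C6. There, C3-C4, C5-C9 and C8-C6 are single bonds, and C9-C8 is a double bond. In kind, the step is a Diels-Alder reaction.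

Back to the barrier. The forecaster reasoned that a single ketone group should activate the alkene only modestly. It thought the ring on C3 would push electron density back into the alkene. The forecaster expected the transition state to cost the conjugation between that ring and the ketone. It also expected contacts between the two partners to be partly lost at the transition state. The forecaster judged that these costs would all count toward the barrier.

Then the two new bonds. The forecaster reasoned that a ketone alone would make C3 the more electrophilic end. It thought the two ortho methoxy groups would obstruct the approach of the furan to C3. It reasoned that the ring would also reduce the electrophilic character of C3. The forecaster argued that early bonding at C4 would leave radical or cationic character at C3, where the ring could stabilise it. It judged that these effects would modestly outweigh the usual polarisation. The forecaster expected an asynchronous transition state, with C4-C6 the shorter bond and C3-C5 the longer one.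

Now the energy.

The neural network potential OrbMol v2 yielded the coordinates and energies. The potential was trained to match ωB97M-V with def2-TZVPD. Geometries and energies both include a correction from a small network trained on like steps at the potential's target DFT level.

Values are gas-phase electronic energy, measured from the complex of both partners.

The step has an activation barrier of 26.1 kcal/mol. The blind forecast of 27.0 kcal/mol for the barrier was 0.9 kcal/mol too high. For the step as a whole, the computation gives a -0.1 kcal/mol reaction energy, from one end of the path to the other. The barrier starts from one arrangement and conformer of the partners, and a lower one is not ruled out.

Now the transition state itself. Wiberg bond orders and charges are from GFN2-xTB. Within the furan part, the saddle point carries a bond order of 1.24 for C5-C9 at the transition state, a bond order of 1.55 for C9-C8 and a bond order of 1.34 for C8-C6. The alkene part of the substrate shows a bond order of 1.30 for C3-C4.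

On to the new bonds, one at a time. The computed saddle point shows a bond order of 0.51 for C3-C5, with C3-C5 of length 1.88 Å. The forecast of 2.27 Å for C3-C5 turned out 0.39 Å too long. Beside that stands C3-C5 measuring 1.57 Å at the product end.

The other new bond comes next, and the computation gives a C4-C6 separation of 1.58 Å in the path's last minimum. The saddle point has a bond order of 0.23 for C4-C6 at the transition state, with C4-C6 of length 2.37 Å in the transition state. The forecast of 2.07 Å for C4-C6 turned out 0.30 Å too short. The carbonyl group on the alkene lies under the diene (endo), and the other approach is not told here.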